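Student: When this ylide meets methyl vinyl ether, how do I follow the ring closure from start to finish?

Tutor: Begin with what is drawn. The one partner is `C/[N+:5]([CH2-:8])=[CH:3]\C#N`. Its nitrogen N5 carries a formal positive charge and a methyl group, and it stands between two carbons. One of them is C8, a methylene end with a formal negative charge. The other is C3, which bears one hydrogen and the cyano group. The second partner is `CO[CH:6]=[CH2:4]`. Here C6 carries the methoxy group, and C4 is the unsubstituted methylene end of the double bond.

Now the product, `CO[C@@H:6]1[CH2:8][N:5](C)[C@@H:3](C#N)[CH2:4]1`. It is a five-membered ring with one nitrogen in it. Going round, you meet the carbon with the methoxy group, a methylene, the nitrogen with its methyl group, the carbon with the cyano group, and another methylene. Compare this with the partners and you see what has to happen. C3-C4 forms, and C8-C6 forms. So the carbon with the cyano group is joined to the plain end of the alkene, and the methylene end of the ylide is joined to the carbon with the methoxy group. C4-C6 drops to a single bond, and so does N5-C3. The formal charges on N5 and C8 are gone in the product. The shape of the transition state in the calculation is exo.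

That leaves questions the drawing cannot settle. Where do the atoms stand at the points of the path, and what is the energy there? Do the two new bonds change one after the other or side by side? How high is the barrier?

Two conventions are needed. For everything on bonding, by bond order is meant the Wiberg bond order in the IAO basis. For the energies, energies are given in electronic energy at B3LYP-D3(BJ)/def2-SVP in the gas phase, unless something else is named, and a barrier is counted from the complex of the two partners.

Let us walk the path from the reactant end, and look at the two pairs of carbons that are to be joined. 2% into the stretch of the path in which the bonds change, the electronic energy at B3LYP-D3(BJ)/def2-SVP in the gas phase stands at 2.1 kcal/mol above the complex of the two partners; C3-C4 is 2.79 Å long (bond order 0.06), C8-C6 is 2.80 Å long (0.06).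

Next, look at the same two distances and their bond orders on the product side of the path, and note on which side of the complex the energy now stands. 75% into that stretch the energy stands at -10.3 kcal/mol; C3-C4 is 1.97 Å long (bond order 0.74), C8-C6 is 1.95 Å long (0.75).

You can set the two bonds against each other at each of these points yourself. What does the whole path say on their sequence? In the calculation, along the path C8-C6 and C3-C4 change together.

What remains is the height of the climb between these points. The path's own top corresponds to a barrier of 7.0 kcal/mol in electronic energy above the complex of the two partners at B3LYP-D3(BJ)/def2-SVP in the gas phase. A single-point energy on the same geometries yields a barrier of 8.8 kcal/mol in electronic energy above the complex of the two partners at ωB97M-V/def2-TZVP//B3LYP-D3(BJ)/def2-SVP in the gas phase.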